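The forecaster had the structures, the bonds that change, the level and the medium in front of it, and no number of the calculation. The reaction as drawn is `CO[C@H:5]1[C:4](=O)[CH:9]=[C:6]1Cc1ccccc1>>CO/[CH:5]=[C:6](/Cc1ccccc1)[CH:9]=[C:4]=O`.

The step drawn here, read from left to right, is an electrocyclic ring opening of a cyclobutenone to a vinylketene.

What does the drawing hold? The drawn ring has four atoms. They are C4, C5, C6 and C9. C4 is the carbonyl carbon, C5 carries a methoxy group, and C6 carries a benzyl group. On the way to the product C4-C5 breaks. C6-C5 rises to a double bond, C9-C6 drops to a single bond, and C4-C9 rises to a double bond.

How hard should the opening be? The forecaster reasoned that a lone pair of the methoxy oxygen on C5 would push electron density into the developing pi system. It reasoned that the carbonyl at C4 would be an excellent acceptor. The forecaster argued that this pairing would stabilize the transition state. The benzyl group on C6 was thought to be a spectator. The forecaster expected the ring to open more easily than a plain cyclobutene, and it expected the methoxy group to ease the opening further.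

What should the transition state look like? The forecaster pictured C4-C5 stretched at the saddle point. It expected the rotation of the two termini to be only partway done. The forecaster concluded that the transition state would be central.

What length does C4-C5 reach? The optimised structures have C4-C5 at 1.57 Å at the reactant end of the path and C4-C5 at 2.12 Å at the transition state. The forecast of 2.10 Å for C4-C5 is 0.02 Å shorter than the calculated value and counts as a hit.

How high is the climb to that point? What follows is free energy (harmonic, 1 atm) at B3LYP-D3(BJ)/def2-SVP in the gas phase wherever nothing else is named, with each barrier counted from the minimum at the reactant end of the path. For this opening the calculation finds a barrier of 31.2 kcal/mol in free energy (harmonic, 1 atm) above the minimum at the reactant end of the path at B3LYP-D3(BJ)/def2-SVP in the gas phase. The blind forecast of 26.0 kcal/mol for the barrier in free energy (harmonic, 1 atm) above the minimum at the reactant end of the path at B3LYP-D3(BJ)/def2-SVP in the gas phase lies 5.2 kcal/mol under the calculated value.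

Where does the path end? Between the cyclobutenone and the vinylketene stands a -10.2 kcal/mol reaction energy in free energy (harmonic, 1 atm) between the minima at the two ends of the path at B3LYP-D3(BJ)/def2-SVP in the gas phase. The path has a single stage.

Where on that path does the saddle point stand? Charges are IAO charges and bond orders are Wiberg bond orders in the IAO basis. The optimised saddle point has a C4-C5 bond order of 0.40 at the transition state and a C9-C6 bond order of 1.39. Beside these stand a C4-C9 bond order of 1.34 and a C6-C5 bond order of 1.29. C4-C5 has made 59% of its change in bond order. The blind forecast that the transition state would be central holds: the saddle point is central.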